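Read the drawing from the reacting atoms outward. The ylide `C/[N+:9]([CH2-:4])=[CH:3]/C` has three atoms in play: N9 in the middle, with C3 on one side and C4 on the other. N9 carries a methyl group, C3 carries a methyl group and one hydrogen, and C4 is a methylene end with two hydrogens. N9 bears the positive formal charge and C4 the negative one, and N9 is drawn double-bonded to C3. The alkene `C/[CH:8]=[CH:2]\CO` offers C2 and C8, joined by the drawn double bond. C8 carries a methyl group. C2 carries a hydroxymethyl group, so the oxygen stands two bonds from C2.

The whole change as drawn is `C/[N+:9]([CH2-:4])=[CH:3]/C.C/[CH:8]=[CH:2]\CO>>C[N:9]1[CH2:4][C@H:8](C)[C@H:2](CO)[C@H:3]1C`. As drawn, from left to right, this step is a 1,3-dipolar cycloaddition of an azomethine ylide to an alkene. Two bonds form, C3-C2 and C4-C8. C2-C8 drops to a single bond, and C3-N9 drops to a single bond. The drawn product holds a ring of five atoms, N9, C4, C8, C2 and C3, with formal charges gone from N9 and C4. Each group stays on its atom: methyl groups on N9, C3 and C8, and the hydroxymethyl group on C2. The path followed here has the endo shape, with the methyl group as the reference group on the alkene.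

For the numbers, what follows is electronic energy at B3LYP-D3(BJ)/def2-SVP in the gas phase, with each barrier counted from the complex of the two partners, wherever nothing else is named. As for the bonds, the bond orders are of Wiberg's kind, in the IAO basis. For the pairs C3-C2 and C4-C8, at 1% of the stretch of the path in which the bonds change, the electronic energy at B3LYP-D3(BJ)/def2-SVP in the gas phase is 3.3 kcal/mol above the complex of the two partners, with C3-C2 at 3.01 Å (bond order 0.05), C4-C8 at 2.79 Å (0.07).

Where does the transition state lie? The transition state lies at 39% of the stretch of the path in which the bonds change. How far have the bond changes come there? Judged by how far the bond changes have come at the transition state, 30% on average (under 40% early, over 60% late), the transition state is early; the per cent of the stretch says where it lies on the way, which is another measure. How high is the climb to it? The calculation gives an 8.8 kcal/mol barrier at B3LYP-D3(BJ)/def2-SVP in the gas phase, in electronic energy, above the complex of the two partners, and beside it stands a 10.4 kcal/mol barrier at ωB97M-V/def2-TZVP//B3LYP-D3(BJ)/def2-SVP in the gas phase, in electronic energy, above the complex of the two partners. The path runs in one stage.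

Back at C3, C2, C4 and C8, at 75% of the stretch of the path in which the bonds change, the electronic energy at B3LYP-D3(BJ)/def2-SVP in the gas phase is 12.1 kcal/mol below the complex of the two partners, with C3-C2 at 2.22 Å (bond order 0.67), C4-C8 at 1.70 Å (0.88). The path goes on beyond the point at 75% of that stretch: the energy there is still 38.0 kcal/mol above the minimum at the product end of the path. For the step as a whole, the calculation finds a reaction energy of -50.1 kcal/mol at B3LYP-D3(BJ)/def2-SVP in the gas phase, in electronic energy, between the minima at the two ends of the path. B3LYP-D3(BJ)/def2-SVP puts this step's reaction energy too high: on the same geometries ωB97M-V/def2-TZVP gives -57.9 kcal/mol.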